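`[CH2:8]=[O+:2][O-:7].CC(=O)O[CH:9]=[C:1](C)C`

The bonds that have to be made or reduced in order are C8-C9, O7-C1, C8-O2 and C9-C1, in `[CH2:8]=[O+:2][O-:7].CC(=O)O[CH:9]=[C:1](C)C>>CC(=O)O[C@@H:9]1[CH2:8][O:2][O:7][C:1]1(C)C`. The step drawn here, read from left to right, is a 1,3-dipolar cycloaddition of a carbonyl oxide to an alkene.

What is the partner with three reacting atoms? It is `[CH2:8]=[O+:2][O-:7]`, an open chain of carbon, oxygen and oxygen. C8 is a methylene end, with two hydrogens and nothing else on it. O2 is the central oxygen and carries a formal positive charge. O7 is the terminal oxygen and carries a formal negative charge. C8 is doubly bonded to O2, and O2 is singly bonded to O7.

What is the other partner? It is the alkene `CC(=O)O[CH:9]=[C:1](C)C`, with its double bond between C9 and C1. C9 carries one hydrogen and the single-bonded oxygen of an acetate ester group, so the carbonyl of that ester stands two bonds away from C9. C1 carries two methyl groups and no hydrogen.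

Which bonds form? There are two. C8-C9 forms between the methylene end of the chain and the alkene carbon that bears the ester oxygen. O7-C1 forms between the terminal oxygen and the alkene carbon that bears the two methyl groups. So each end of the three-atom chain gains a bond to one end of the double bond.

What is lost? No bond is lost outright. C8-O2 drops to a single bond, and C9-C1 drops to a single bond. O2 stays bonded to O7, and the two formal charges are gone from the product.

What comes out? The product is `CC(=O)O[C@@H:9]1[CH2:8][O:2][O:7][C:1]1(C)C`. Its ring runs C1, C9, C8, O2, O7 and back to C1: five ring atoms, three of them carbon and two of them oxygen, with the two oxygens adjacent. C9 keeps its hydrogen and its ester oxygen and is drawn as a stereocentre. C8 is a methylene group between C9 and O2. C1 keeps its two methyl groups and is bonded to O7.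

A bond's progress is the share made of its change in Wiberg bond order from end to end of the path; the energies, electronic, in the gas phase, at B3LYP-D3(BJ)/def2-SVP, count from the complex of the two partners. 2.8 kcal/mol up to the saddle point, -57.5 kcal/mol from end to end of the path. The saddle point in numbers: C8-C9 2.37 Å (bond order 0.24) and O7-C1 2.44 Å (bond order 0.16). 20%: so far, on the mean, the two forming bonds have come at the saddle point; over 66 steps of the class, computed alike, the median is 21%, and the middle eight tenths run from 17% to 27%: this step lies inside that span. Up to a reaction energy of -52.5 kcal/mol, their median, these steps make up the more downhill half, with saddle points at a median of 20%; the other half at 25%: in this class the bonds have come less far at the saddle points of the more downhill steps; this step is of the more downhill half. Its class beside two others computed alike, in the order of their median reaction energies; each gives that median and the median of how far the bonds have come at the saddle points: this step's class, 66 steps: -52.5 kcal/mol, 21%; a concerted [3,3] rearrangement of an O-allylic thiono compound to the S-allylic thiolo compound, 38 steps: -10.3 kcal/mol, 43%; a 1,3-shift of a silyl group from carbon to oxygen, 136 steps: -7.9 kcal/mol, 54%. On a next step of this step's class allow for 6 points to either side of the class's median: eight of ten or more of its steps lie within that; less far the more downhill that next step is.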